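Bonds to break in `O=[c:5]1[o:1][c:8](-c2cccc(-c3ccncc3)c2)[n:7][s:6]1>>O=[C:5]=[O:1].c1cc(-c2ccncc2)cc([C:8]#[N+:7][S-:6])c1`: C8-O1 and S6-C5, two of them, with no bond to make between atoms not already joined.

The starting molecule is a neutral five-membered ring holding one oxygen, one sulfur, one nitrogen and two carbons. Going round it, O1 sits between the carbons C5 and C8, and the adjacent pair S6 and N7 closes the other side, S6 on C5 and N7 on C8. C5 is a carbonyl carbon, with its exocyclic oxygen on a double bond, flanked by O1 and S6. C8 carries the ring's one substituent, a phenyl ring. That phenyl ring bears a pyridine ring at the meta position relative to C8, joined through the pyridine carbon opposite its nitrogen.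

Cutting the two bonds opens the ring and splits it into two molecules. One is carbon dioxide: C5 holds both oxygens, and C5-O1 rises to a double bond. The other is a nitrile sulfide: C8 and N7 are now joined by a triple bond, N7 carries a formal positive charge, and S6, bonded to N7 alone, carries a formal negative charge.

We have computed 41 reactions of this reaction's class ourselves and counted them into a card (the numbers of one class's reactions, counted together); as drawn, each of them is a loss of carbon dioxide from a 1,3,4-oxathiazol-2-one to a nitrile sulfide; without exception they start from a 5-phenyl-1,3,4-oxathiazol-2-one with a group in the meta position. The level is ωB97M-V/def2-TZVP//B3LYP-D3(BJ)/def2-SVP in the gas phase, the energies are electronic, and a barrier counts from the minimum at the reactant end of the path. The barriers on the card centre on a median of 41.3 kcal/mol and, for eight of ten, stay between 40.7 kcal/mol and 41.9 kcal/mol. Tried on its own members, each left out in turn, the median of the others misses the calculated barrier by 0.5 kcal/mol on the mean; 100% of these estimates lie within two kcal/mol. This reaction's own estimate, made without it, is 41.2 kcal/mol. For this reaction the calculation gives a barrier of 41.8 kcal/mol. Against the card's middle eight tenths this barrier lies at the span's upper edge, within 0.1 kcal/mol of that end. The estimate is 0.6 kcal/mol too low; this miss is about as large as the card's mean error, 0.5 kcal/mol. At the saddle point, C8-O1: between 2.05 Å and 2.06 Å in eight of ten of the card's reactions, 2.05 Å by the card's estimate, 2.05 Å in the calculation; S6-C5: between 2.18 Å and 2.20 Å in eight of ten of the card's reactions, 2.19 Å by the card's estimate, 2.20 Å in the calculation.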